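Two bonds have to be made in `C=C[C:4]#[N+:8][O-:1].CC(C)N(C)[C:9]#[N:7]>>C=C[c:4]1[n:8][o:1][c:9](N(C)C(C)C)[n:7]1`: C4-N7 and O1-C9. The step drawn here, read from left to right, is a 1,3-dipolar cycloaddition of a nitrile oxide to a nitrile. One reactant, `C=C[C:4]#[N+:8][O-:1]`, is a nitrile oxide with a vinyl group on its carbon end. Its reacting chain runs from C4 through N8 to O1, with a triple bond between C4 and N8, a formal positive charge on N8 and a formal negative charge on O1. C4 carries the vinyl group as its one substituent, N8 bears nothing beyond C4 and O1, and O1 is terminal. The vinyl double bond lies outside the reacting atoms and is drawn unchanged on both sides. The other reactant, `CC(C)N(C)[C:9]#[N:7]`, is a cyanamide. Its C9 is triple-bonded to the terminal N7, and its one substituent is an amino nitrogen bearing a methyl group and an isopropyl group. The pairing as drawn joins C4, the carbon end of the nitrile oxide, to N7, the nitrogen end of the cyanamide, and joins O1 to C9. C4-N8 and N7-C9 are each drawn triple on the left, and each drops to a double bond of the new ring. The product, `C=C[c:4]1[n:8][o:1][c:9](N(C)C(C)C)[n:7]1`, is an oxadiazole, and its new five-membered ring consists of C4, N8, O1, C9 and N7. The formal charges on N8 and O1 are gone, C4 now bears N7 beside its vinyl group, and C9 now bears O1 beside its amino group. At the saddle point the reacting atoms form a ring of five atoms. Counted from the separated molecules: electronic energies, gas phase, geometries from B3LYP-D3(BJ)/def2-SVP throughout. This step's barrier is 6.8 kcal/mol at B3LYP-D3(BJ)/def2-SVP and 10.2 kcal/mol at B3LYP-D3(BJ)/def2-TZVP: it moves by +3.4 kcal/mol. For that change the class's median is +2.8 kcal/mol over 32 steps computed alike; eight of ten lie between +1.9 kcal/mol and +3.6 kcal/mol; this step lies inside that span. For a next step of this class computed alike: add the class's median to the barrier at B3LYP-D3(BJ)/def2-SVP and allow for 0.9 kcal/mol: in eight of ten or more of these steps the sum lay that near the barrier at B3LYP-D3(BJ)/def2-TZVP. For this step too the sum came within the allowance: 9.6 kcal/mol, 0.6 kcal/mol from its barrier at B3LYP-D3(BJ)/def2-TZVP; taken as it is, the barrier at B3LYP-D3(BJ)/def2-SVP misses that at B3LYP-D3(BJ)/def2-TZVP by 3.4 kcal/mol; this step is one of the 32 steps counted.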